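As drawn in `C/[N:8]=[CH:2]/[O:6][c:1]1ccccn1>>C[N:8]([CH:2]=[O:6])[c:1]1ccccn1`, a methyl group sits on N8, a single hydrogen sits on C2, and O6 joins C2 to C1, the ring carbon directly next to the pyridine nitrogen. In the reactant N8 is double-bonded to C2 and has no bond to the ring; the ring reaches the rest of the molecule through oxygen alone. The product carries the same groups in another arrangement: N8 bears the methyl group, the ring and a formyl group, whose carbon is C2 and whose oxygen is O6. Set side by side, the two structures differ at one place: the ring has changed its partner. Its attachment point C1 is bonded to O6 on the left of the arrow and to N8 on the right. So C1-N8 forms and C1-O6 breaks, O6-C2 rises to a double bond and C2-N8 drops to a single bond. O6, C2 and N8 make up a chain of three atoms, and the ring passes from one end of that chain to the other. N8 stands two bonds from O6 in the reactant, so the partner that C1 gains is already in the same molecule; nothing enters from outside and nothing leaves. The six-membered ring itself, with its one nitrogen, is drawn the same on both sides, and no bond inside it changes. The ring nitrogen has no bond that changes, although it stands next to C1. The hydrogen on C2 stays there, the methyl group stays on N8, and neither structure bears a formal charge.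

Energies are electronic, at B3LYP-D3(BJ)/def2-SVP; the barrier is counted from the minimum at the reactant end of the path; each number in a solvent rests on single points at the gas-phase geometries and is set against the gas phase; 0.5 kcal/mol or less counts as about the same. The calculation gives the passage of the ring from oxygen to nitrogen a barrier of 38.9 kcal/mol in the gas phase. Acetonitrile lowers the barrier by 1.0 kcal/mol in the conductor-like model and lowers it by 1.4 kcal/mol in SMD. Toluene lowers the barrier by 0.6 kcal/mol in the conductor-like model and lowers it by 1.2 kcal/mol in SMD. In the conductor-like model the barrier comes out about the same in acetonitrile and in toluene: 0.4 kcal/mol apart. By charge is meant the IAO charge. The labelled atoms are C1, the ring carbon; O6, the oxygen; C2, the carbon bearing the hydrogen; and N8, the nitrogen bearing the methyl group; at them C1-N8 forms, C1-O6 breaks, O6-C2 rises to a double bond and C2-N8 drops to a single bond. Signs aside, the labelled atoms bear about as much charge at the transition state as at the reactant end of the path. Take 100 steps computed alike whose labelled atoms bear about as much charge, signs aside, at the transition state: acetonitrile in the conductor-like model lowers the barrier in 46 of them, leaves it about the same in 36 and raises it in 18; this step is among the 46 with the lower barrier; in SMD acetonitrile lowers this step's barrier.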